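The phenoxy member: `c1ccc(O/[CH:3]=[CH:4]/[O:6][CH2:2][C:5]#[CH:7])cc1>>c1ccc(O[C@@H:3]([CH:7]=[C:5]=[CH2:2])[CH:4]=[O:6])cc1`

The 4-nitrophenyl member: `O=[N+]([O-])c1ccc(/[CH:3]=[CH:4]/[O:6][CH2:2][C:5]#[CH:7])cc1>>O=[N+]([O-])c1ccc([C@H:3]([CH:7]=[C:5]=[CH2:2])[CH:4]=[O:6])cc1`

Read from left to right, both reactions drawn here are of one class: each is a propargyl Claisen-type [3,3]-sigmatropic rearrangement to an allene.

The phenoxy member and the 4-nitrophenyl member share one reacting chain. A propargyl group, with its methylene carbon C2 and its triple bond C5-C7, is tied through oxygen O6 to the carbon-carbon double bond C3-C4. C4 carries O6 and one hydrogen; C3 carries one hydrogen and the group that varies. C3, C4, O6, C2, C5 and C7 are the reacting atoms, and at the transition state they form a ring of six. In the same step, in each member, the new bond C3-C7 forms and O6-C2 breaks. C4-O6 rises to a double bond, C3-C4 drops to a single bond, C2-C5 rises to a double bond, and the triple bond C5-C7 drops to a double bond.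

The one change sits directly on C3, an atom that gains a bond. In the phenoxy member, an oxygen joins C3 to an unsubstituted benzene ring. In the 4-nitrophenyl member, a ring carbon is bonded straight to C3, and the nitro group stands on the opposite ring carbon, further off from the reacting atoms. Each product is an aldehyde at C4 with an allene running from C7 through C5 to C2, and C3 is now a stereocentre that keeps its hydrogen and its group.

Either member's barrier starts from the reactant at its lowest located minimum; the geometries come from B3LYP-D3(BJ)/def2-SVP for both levels; the numbers compared are electronic energies in the gas phase; no lower barrier is named where the two lie within 1.0 kcal/mol.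

The phenoxy member comes to a barrier of 27.2 kcal/mol at B3LYP/def2-SVP, the 4-nitrophenyl member to one of 30.9 kcal/mol; between the two lies a gap of 3.7 kcal/mol, the phenoxy member being the lower.

The phenoxy member's barrier stands at 24.0 kcal/mol and the 4-nitrophenyl member's at 27.6 kcal/mol at B3LYP-D3(BJ)/def2-SVP: the two lie 3.6 kcal/mol apart, and the phenoxy member has the lower barrier.

From B3LYP/def2-SVP to B3LYP-D3(BJ)/def2-SVP the phenoxy member's barrier moves by -3.2 kcal/mol and the 4-nitrophenyl member's by -3.3 kcal/mol; the gap, the 4-nitrophenyl member's barrier less the phenoxy member's, goes from +3.7 kcal/mol to +3.6 kcal/mol: a move of 0.1 kcal/mol.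

Taking the counted pairs of the class together, 79 pairs of 54 reactions, by size, the median move is 2.8 kcal/mol for a barrier and 0.6 kcal/mol for a gap, and eight gaps of ten move by 0.9 kcal/mol or less; 65 of the pairs have a gap that is called at B3LYP/def2-SVP: at B3LYP-D3(BJ)/def2-SVP the order is kept in 59 of these, turned round in none and too close to call in 6; this pair is one of those counted.

If a further pair of this class is in question, take the gap at B3LYP/def2-SVP as the estimate of the gap at B3LYP-D3(BJ)/def2-SVP, usually to within 0.9 kcal/mol; a single barrier is another matter: its median move, 2.8 kcal/mol, is at least twice the gap's, 0.6 kcal/mol; the 0.9 kcal/mol comes from the spread of the gaps' moves and says nothing of the error of either level.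

With 0.1 kcal/mol, the move of this pair's gap lies within the allowance of 0.9 kcal/mol; the phenoxy member has the lower barrier at B3LYP/def2-SVP and at B3LYP-D3(BJ)/def2-SVP alike: the order holds.

How often such an estimate holds was counted on some computed cases of the class; for further cases it may hold less often.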